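The bonds to be made and broken lie between the labelled atoms of `C[C:6](=[CH2:3])[C:8](C)=[O:1].C1C[CH:5]=[CH:2]O1>>C[C:6]1=[C:8](C)[O:1][C@H:5]2CCO[C@H:2]2[CH2:3]1`. The step drawn here, read from left to right, is a hetero-Diels-Alder reaction of a heterodiene with an alkene. The heterodiene is a ketone of five carbons: its chain runs from the methylene carbon C3 through C6 and the carbonyl carbon C8 to the carbonyl oxygen O1, with a carbon-carbon double bond between C3 and C6 and a carbon-oxygen double bond between C8 and O1. C6 and C8 each carry one methyl group, and C3 carries two hydrogens. The alkene is a five-membered cyclic ether with its double bond between C2 and C5. Each of these two atoms bears one hydrogen. C2 is bonded to the ring oxygen, and C5 is bonded to a ring methylene group, which is joined through a second methylene group to that oxygen. Two bonds form: C3-C2 joins the methylene end of the heterodiene to the alkene carbon that bears the ring oxygen, and O1-C5 joins the carbonyl oxygen to the alkene carbon that bears the ring methylene. No bond breaks outright. C3-C6 drops to a single bond, C8-O1 drops to a single bond, C2-C5 drops to a single bond, and C6-C8 rises to a double bond. At the saddle point the reacting atoms form a ring of six atoms, and the shape is endo. The product holds a new six-membered ring of C3, C6, C8, O1, C5 and C2, which shares the C2-C5 bond with the original five-membered ring. Its double bond now stands between C6 and C8, each still with its methyl group; C3 is a ring methylene, and C2 and C5 are stereocentres, each with one hydrogen and one oxygen on it. The geometries come from B3LYP-D3(BJ)/def2-SVP; the barriers, electronic energies in the gas phase, count from the separated molecules. This step's barrier is 21.1 kcal/mol at B3LYP-D3(BJ)/def2-SVP and 25.9 kcal/mol at B3LYP-D3(BJ)/def2-TZVP: it moves by +4.8 kcal/mol. The 153 steps of its class computed alike show +3.8 kcal/mol in the median for that change, eight of ten between +3.0 kcal/mol and +4.5 kcal/mol: this step lies over the upper end of that span. A next step of this class computed alike: its barrier at B3LYP-D3(BJ)/def2-SVP plus the class's median, give or take 0.8 kcal/mol, is what to expect at B3LYP-D3(BJ)/def2-TZVP: it held in eight of ten or more of these steps. For this step the sum did not come within the allowance: 24.9 kcal/mol, 1.0 kcal/mol from its barrier at B3LYP-D3(BJ)/def2-TZVP.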